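What changes at which atoms in this step, and what does its barrier tell me about a further step of the same kind?

Start with the drawing, `F[c:5]1nc[cH:8][n:9][n:1]1.C[Si](C)(C)C[C:2]#[CH:3]>>C[Si](C)(C)C[c:2]1[c:5](F)nc[cH:8][cH:3]1.[N:9]#[N:1]`, and with what sits at the reacting atoms. In the triazine `F[c:5]1nc[cH:8][n:9][n:1]1`, C5 carries the fluorine and stands between N1 and an unlabelled ring nitrogen, while C8 carries a hydrogen and stands between N9 and an unlabelled ring carbon. In the alkyne `[CH:3]#[C:2]C[Si](C)(C)C`, C3 is the terminal carbon and carries a hydrogen, and C2 carries a methylene group that bears the trimethylsilyl group.

The step drawn here, read from left to right, is a Diels-Alder reaction of a triazine or pyridazine with an alkyne in which dinitrogen leaves in the same kinetic step. From the saddle point the path followed at this level leads down to the aromatic ring and dinitrogen and passes the bicyclic adduct's geometry without stopping at a minimum.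

Now the bonds, as drawn. C5 and C8 lie opposite each other across the triazine ring. C5-C2 forms and C8-C3 forms. C5-N1 breaks and N9-C8 breaks. N1 and N9 leave as dinitrogen, `N#N`. The remaining atoms make up the pyridine `C[Si](C)(C)C[c:2]1[cH:3][cH:8]cn[c:5]1F`, whose ring nitrogen is the unlabelled one. C2-C3, drawn as a triple bond in the alkyne, is a ring bond of that pyridine.

Every barrier is taken from the separated molecules; no structure was relaxed in a solvent model: each such model acts on the gas-phase geometries as they are; the level is B3LYP-D3(BJ)/def2-SVP throughout, and the kind of energy is electronic. This step has a barrier of 18.9 kcal/mol in a conductor-like polarizable continuum model of acetonitrile and one of 19.5 kcal/mol in the SMD (solvation model based on density) continuum model of acetonitrile: a change of +0.6 kcal/mol. Taking the 208 counted steps of the class together, this change of model moves the barrier by +0.9 kcal/mol in the median; +0.4 kcal/mol to +1.4 kcal/mol covers eight of ten steps; this step, itself counted, lies within that span. As for a further step of this class, the barrier in the SMD model of acetonitrile is estimated as the one in the conductor-like model of acetonitrile plus 0.9 kcal/mol; the margin on that is 0.5 kcal/mol, the farthest that the span runs from its median; such a margin leaves each model's own error aside; with 0.5 kcal/mol of margin on 0.9 kcal/mol, eight cases of ten share the sign of the shift, while its size runs from +0.4 kcal/mol to +1.4 kcal/mol. This step's barrier by the rule is 18.9 kcal/mol plus 0.9 kcal/mol, which is 19.8 kcal/mol, beside 19.5 kcal/mol computed in the SMD model of acetonitrile, and that leaves 0.3 kcal/mol, inside the margin; had nothing been added, 0.6 kcal/mol would lie between the two.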